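`[Au+:5]<-1(<-[P:2](C)(C)C)<-[C:3](#[C:1]1C)c1ccc(cc1[NH2:4])Nc1c2c([nH]ccc2=O)ncn1`

Next to the gold atom Au5 sit the phosphorus atom P2, which carries methyl groups, and the alkyne carbons C1 and C3. The step runs as follows: `[Au+:5]<-1(<-[P:2](C)(C)C)<-[C:3](#[C:1]1C)c1ccc(cc1[NH2:4])Nc1c2c([nH]ccc2=O)ncn1>>[Au:5]([C:3]1c2c([NH2+:4][C:1]=1C)cc(cc2)Nc1ncnc2c1c(=O)cc[nH]2)<-[P:2](C)(C)C`

A neural network potential named OrbMol v2 provided both energies and geometries.

In the starting form, C1 carries a methyl group and C3 carries a benzene ring. The amino nitrogen N4 sits on the ring carbon next to the one that bears C3. Further round the same ring, a secondary amine links it to a pyrimidine fused with a pyridone.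

What happens here is the closure of a five-membered ring by a neighbouring heteroatom on a gold-bound alkyne.

Arrows in the drawing mark atoms through which ligands lend electrons to the metal, and neighbouring carbons with arrows are held side-on as one unit. At the start Au5 carries trimethylphosphine. As drawn, C1-N4 forms, and Au5-C1 breaks. The complex bears a single positive charge overall, and no counterion was included. The end drawing places N4, with its two hydrogens and the positive charge, in a new ring with C1, C3 and two benzene carbons, while Au5 stays on C3 and P2.

The drawing leaves several matters open. How far is N4 from C1 when the saddle is reached, and how far does the new bond then tighten? Does the gold leave C1 early, and how firmly does it settle on C3? How much does the alkyne link stretch, and how does the metal swing about C3? Does the line through P2, Au5 and C3 hold at the end of the step? What does the closure cost, and what does it return?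

The distances and angles take these up in turn. C1-N4 passes from 2.33 Å at the transition state to 1.52 Å in the second minimum. In the first minimum Au5-C1 is 2.24 Å, at the transition state 2.71 Å, in the second minimum 3.06 Å. In the first minimum Au5-C3 is 2.34 Å, at the transition state 2.11 Å, in the second minimum 2.07 Å. C3-C1 is 1.23 Å in the first minimum, 1.26 Å at the transition state and 1.34 Å in the second minimum. At the transition state the angle Au5-C3-C1 comes to 104°; it is 70° in the first minimum and 126° in the second minimum. The angle P2-Au5-C3 passes from 176° in the transition state to 179° in the second minimum.

The energies come last.

OrbMol v2 approximates ωB97M-V/def2-TZVPD, and a small network taught at this level on similar steps corrected its electronic energies.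

The electronic energies hold no zero-point energy.

Barriers are counted from the starting form, in gas-phase electronic energy.

The ring closure passes through a saddle point 15.3 kcal/mol above the start.

The barrier rests on a single starting conformer.

The step ends 7.4 kcal/mol below its start. Opening the new ring again takes 22.7 kcal/mol for the reverse step.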